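In `O=[C:5]=[CH:7]/[CH:6]=[C:2](/Oc1ccccc1)[CH:8]=[CH2:9]>>O=[C:5]1[CH2:9][CH:8]=[C:2](Oc2ccccc2)[CH:6]=[CH:7]1`, C5 is a ketene carbon that carries the oxygen and a double bond to C7, and C9 is the methylene end of a vinyl group on C2. As drawn, from left to right, this step is a six-electron ring closure of a dienylketene to a cyclohexa-2,4-dienone. C7 and C6 each bear one hydrogen, and C6 joins the ketene unit to C2. C2 carries a phenoxy group, attached through its oxygen, and C8, the inner vinyl carbon, bears one hydrogen. C5-C9 forms and closes a six-membered ring. C5-C7 drops to a single bond, C7-C6 rises to a double bond, C6-C2 drops to a single bond, C2-C8 rises to a double bond, and C8-C9 drops to a single bond. In the product, C5 is a ketone carbon between the methylene carbon C9 and C7, and C2 is a ring alkene carbon bearing the phenoxy group. Barriers are told in electronic energy, at B3LYP-D3(BJ)/def2-SVP; every barrier is taken from the minimum at the reactant end of the path; no structure was relaxed in a solvent model: each such model acts on the gas-phase geometries as they are. For this step a barrier of 8.0 kcal/mol in the gas phase stands beside one of 7.8 kcal/mol in a conductor-like polarizable continuum model of acetonitrile: the change of medium shifts the barrier by -0.2 kcal/mol. Taking the 67 counted steps of the class together, the shifts centre on a median of -0.4 kcal/mol, with eight of ten inside -0.5 kcal/mol to -0.1 kcal/mol; this step is one of the counted; it lies within that span. When a further step of the class is taken up, the class's rule gives that step's barrier in the conductor-like model of acetonitrile as the one in the gas phase less 0.4 kcal/mol; the margin that goes with the estimate is 0.3 kcal/mol (so far does the span reach from its median); the margin is as wide as the shift scatters in the class and says nothing of a model's accuracy; at 0.3 kcal/mol the margin is over half of the median's 0.4 kcal/mol: the rule says which way the barrier shifts rather than how far. This step's barrier by the rule is 8.0 kcal/mol less 0.4 kcal/mol, which is 7.6 kcal/mol; the calculation in the conductor-like model of acetonitrile gives 7.8 kcal/mol, and that leaves 0.2 kcal/mol, inside the margin; with nothing taken off the gap would be the same, 0.2 kcal/mol.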